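In the reactant `Cl[B:3](Cl)[CH2:6]/[CH:8]=[CH:2]/Oc1ccccc1`, the boron atom B3 carries two chlorine atoms and is bonded to the methylene carbon C6. C6 is joined by a single bond to C8, and C8 by a double bond to C2, which bears one hydrogen and the oxygen of a phenoxy group. That double bond is drawn trans, with C6 and the phenoxy oxygen on opposite sides. The product is `Cl[B:3](Cl)[C@@H:2](Oc1ccccc1)[CH:8]=[CH2:6]`. As drawn, from left to right, this step is a 1,3-borotropic shift of an allylboron compound.

The new bond on the product side is B3-C2, and the bond that is gone is B3-C6. The C6-C8 bond rises to a double bond, and the C8-C2 bond drops to a single bond. In the product, C6 is the terminal methylene carbon of a vinyl group whose other carbon, C8, is bonded to C2. C2 has four different partners: B3, the phenoxy oxygen, C8 and one hydrogen. It is drawn as a stereocentre with a defined configuration, and the reactant has no such centre. The carbon bonded to boron bears two hydrogens in the reactant; in the product it bears the phenoxy oxygen. The oxygen sits on a carbon of the double bond in the reactant, and on the carbon next to the double bond in the product.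

Both levels are run on one set of geometries, from B3LYP-D3(BJ)/def2-SVP; reaction energies are differences between the reactant and the product, each at its lowest located minimum; electronic energies in the gas phase are used throughout. This step's reaction energy reads 8.0 kcal/mol at B3LYP/def2-SVP and 5.8 kcal/mol at B3LYP-D3(BJ)/def2-SVP: a shift of -2.2 kcal/mol. For this class (211 counted steps), the median shift is -1.9 kcal/mol, with eight of ten between -2.9 kcal/mol and -0.8 kcal/mol; among those counted, this step lies inside that span. With a further step of this class in hand, the estimate of the reaction energy at B3LYP-D3(BJ)/def2-SVP is the value at B3LYP/def2-SVP less 1.9 kcal/mol, usually to within 1.1 kcal/mol, that span's farthest reach from its median; the margin is on the shift between the two levels alone, not on how accurate either level is. Worked on this step, 8.0 kcal/mol less 1.9 kcal/mol makes 6.1 kcal/mol, where B3LYP-D3(BJ)/def2-SVP gives 5.8 kcal/mol; the difference, 0.3 kcal/mol, is inside the margin.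

How often such an estimate holds was counted on some computed cases of the class; for further cases it may hold less often.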